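As drawn, the first partner `FC(F)(F)[C:9]([CH:6]=[CH2:3])=[O:7]` carries a trifluoromethyl group on the carbonyl carbon C9, which is bonded to O7 on one side and to the vinyl unit C6, C3 on the other. The second partner `C1C[CH:1]=[CH:8]O1` is a five-membered ring in which the ring oxygen sits directly on C8, while C1 is joined to a ring methylene group. Two bonds form: C3-C1 is a new bond between carbons, and O7-C8 closes as a new bond between oxygen and carbon. Within the four-atom chain, C3-C6 drops to a single bond, C6-C9 rises to a double bond, and C9-O7 drops to a single bond; in the other partner C1-C8 drops to a single bond. The product `FC(F)(F)C1=CC[C@@H]2CCO[C@@H]2O1` thus has a new six-membered ring fused to the five-membered one. At the saddle point the reacting atoms form a ring of six atoms, in the exo arrangement.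

The forecaster reasoned that the trifluoromethyl group pulls down the vacant orbital of the four-atom partner. It reasoned that the ring oxygen pushes up the filled orbital of the two-atom partner. With the two partners paired in this way, the climb was expected to stay below that of an unactivated cycloaddition. For the energy of reaction, the forecaster argued that two pi bonds are exchanged for two sigma bonds, and it thought that the loss of carbonyl conjugation and the fused bicyclic frame would take some of this back. The release of energy should then be clear, yet short of an all-carbon case.

A convention is needed before any value appears: energies are given in electronic energy at ωB97M-V/def2-TZVP//B3LYP-D3(BJ)/def2-SVP in the gas phase, unless something else is named, and a barrier is counted from the separated molecules. For this saddle point the calculation finds a 14.0 kcal/mol barrier in electronic energy above the separated molecules at ωB97M-V/def2-TZVP//B3LYP-D3(BJ)/def2-SVP in the gas phase. On the height of the climb: the blind forecast of 12.0 kcal/mol for the barrier in electronic energy above the separated molecules at ωB97M-V/def2-TZVP//B3LYP-D3(BJ)/def2-SVP in the gas phase was 2.0 kcal/mol too low, which counts as a hit. The two sides of the equation are separated by a reaction energy of -38.7 kcal/mol in electronic energy between the separate, relaxed molecules of the two sides at ωB97M-V/def2-TZVP//B3LYP-D3(BJ)/def2-SVP in the gas phase. The blind forecast of -27.0 kcal/mol for the reaction energy in electronic energy between the separate, relaxed molecules of the two sides at ωB97M-V/def2-TZVP//B3LYP-D3(BJ)/def2-SVP in the gas phase was 11.7 kcal/mol too high.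

The same saddle point can be quoted in other kinds of energy. With zero-point energy included one obtains a 15.9 kcal/mol barrier in electronic energy with zero-point energy above the separated molecules at ωB97M-V/def2-TZVP//B3LYP-D3(BJ)/def2-SVP in the gas phase. The thermal step beyond that leads to a 15.0 kcal/mol barrier in enthalpy above the separated molecules at ωB97M-V/def2-TZVP//B3LYP-D3(BJ)/def2-SVP in the gas phase. The free energy of activation is the difference in free energy between the saddle point and the chosen starting point, at a stated temperature and standard state. Here it amounts to a 29.2 kcal/mol barrier in free energy (harmonic, 1 atm) above the separated molecules at ωB97M-V/def2-TZVP//B3LYP-D3(BJ)/def2-SVP in the gas phase. As to the size of that correction, going from electronic energy to free energy (harmonic, 1 atm) at B3LYP-D3(BJ)/def2-SVP in the gas phase raises the barrier, counted from the separated molecules, by 15.2 kcal/mol. Treating the low modes differently yields a 29.7 kcal/mol barrier in free energy (low modes after Grimme, 1 atm) above the separated molecules at ωB97M-V/def2-TZVP//B3LYP-D3(BJ)/def2-SVP in the gas phase. A change of standard state, with harmonic modes, gives a 27.3 kcal/mol barrier in free energy (harmonic, 1 M) above the separated molecules at ωB97M-V/def2-TZVP//B3LYP-D3(BJ)/def2-SVP in the gas phase; with both changes applied the result is a 27.8 kcal/mol barrier in free energy (low modes after Grimme, 1 M) above the separated molecules at ωB97M-V/def2-TZVP//B3LYP-D3(BJ)/def2-SVP in the gas phase.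

There remains the level of theory, with the geometries left untouched: the barrier in electronic energy above the separated molecules in the gas phase, always with the saddle point and the minima on both sides as optimised at B3LYP-D3(BJ)/def2-SVP, comes to 6.6 kcal/mol at B3LYP-D3(BJ)/def2-SVP, 11.7 kcal/mol at M06-2X/6-311+G(d,p), 7.8 kcal/mol at PBE0-D3(BJ)/def2-TZVP, 10.9 kcal/mol at ωB97X-D/def2-SVP and 14.0 kcal/mol at ωB97M-V/def2-TZVP. Referred to the geometry's own level, set against B3LYP-D3(BJ)/def2-SVP, PBE0-D3(BJ)/def2-TZVP//B3LYP-D3(BJ)/def2-SVP raises the barrier, counted from the separated molecules, by 1.3 kcal/mol, both in electronic energy in the gas phase. For the next functional, set against B3LYP-D3(BJ)/def2-SVP, ωB97X-D/def2-SVP//B3LYP-D3(BJ)/def2-SVP raises the barrier, counted from the separated molecules, by 4.3 kcal/mol, both in electronic energy in the gas phase. Finally, set against B3LYP-D3(BJ)/def2-SVP, M06-2X/6-311+G(d,p)//B3LYP-D3(BJ)/def2-SVP raises the barrier, counted from the separated molecules, by 5.1 kcal/mol, both in electronic energy in the gas phase.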